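The dipole `C[C:9](C)=[N+:7]=[N-:5]` carries two methyl groups on its carbon end C9, which is joined through N7 to the terminal nitrogen N5. The alkene `C/[CH:4]=[CH:1]/[N+](=O)[O-]` carries the nitro group on C1 and a methyl group on C4. In the drawn product `C[C:9]1(C)[N:7]=[N:5][C@@H:4](C)[C@@H:1]1[N+](=O)[O-]` C9-C1 is a new bond and N5-C4 is a new bond, and a ring results that contains a nitrogen-nitrogen double bond. C1-C4 and C9-N7 each drop to a single bond. The carbon with the two methyl groups thus ends up next to the carbon with the nitro group.

From the structures alone, the forecaster reasoned that the two methyl groups on the dipole should make its carbon end more nucleophilic. It reasoned that the nitro group should make the alkene strongly electron poor, so that the frontier-orbital gap would be small. The forecaster argued that nucleophilic attack would be drawn most strongly to the methyl-bearing carbon of the alkene. The pairing asked about was therefore expected to cost something, and the two large substituents set side by side were expected to add to the cost. For the reaction energy the forecaster reasoned that two pi bonds would be traded for two sigma bonds. It reasoned that a high-energy cumulated dipole would be relieved and that the ring formed should be nearly free of ring tension, so a strongly negative value was expected.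

A convention comes before any energy: what follows is electronic energy at ωB97M-V/def2-TZVP on geometries from B3LYP-D3(BJ)/def2-SVP in the gas phase wherever nothing else is named, with each barrier counted from the separated molecules. For this saddle point, in which the reacting atoms form a ring of five atoms, the calculation gives a 5.2 kcal/mol barrier in electronic energy above the separated molecules at ωB97M-V/def2-TZVP//B3LYP-D3(BJ)/def2-SVP in the gas phase. The blind forecast of 14.0 kcal/mol for the barrier in electronic energy above the separated molecules at ωB97M-V/def2-TZVP//B3LYP-D3(BJ)/def2-SVP in the gas phase came out 8.8 kcal/mol too high. On the other side of the saddle point the calculation finds a reaction energy in electronic energy between the separate, relaxed molecules of the two sides at ωB97M-V/def2-TZVP//B3LYP-D3(BJ)/def2-SVP in the gas phase that comes to -43.0 kcal/mol. As to the product side, the blind forecast of -40.0 kcal/mol for the reaction energy in electronic energy between the separate, relaxed molecules of the two sides at ωB97M-V/def2-TZVP//B3LYP-D3(BJ)/def2-SVP in the gas phase came out 3.0 kcal/mol too high.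

The same saddle point can be counted from another starting point. The two partners form a complex on their way together, and from there the climb is a 12.7 kcal/mol barrier in electronic energy above the complex of the two partners at ωB97M-V/def2-TZVP//B3LYP-D3(BJ)/def2-SVP in the gas phase. At the level of the geometries themselves, counted from the complex of the two partners the barrier in electronic energy at B3LYP-D3(BJ)/def2-SVP in the gas phase is 10.9 kcal/mol higher than counted from the separated molecules. One caution: in a basis of this size each partner borrows the other's basis functions once the two are close, which lowers the complex and the transition state by a few kcal/mol against the separated molecules (basis-set superposition).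

The level of theory is the next thing to vary while the geometries stay fixed: on the geometries optimised at B3LYP-D3(BJ)/def2-SVP, the saddle point's and those of the minima on both sides, the barrier in electronic energy above the separated molecules in the gas phase comes to 1.5 kcal/mol at B3LYP-D3(BJ)/def2-SVP, 0.8 kcal/mol at B3LYP-D3(BJ)/6-31G(d), 0.7 kcal/mol at PBE0-D3(BJ)/def2-SVP, 8.1 kcal/mol at ωB97X-D/def2-TZVP and 5.2 kcal/mol at ωB97M-V/def2-TZVP. Against the geometry's own level, in electronic energy in the gas phase, the change from B3LYP-D3(BJ)/def2-SVP to ωB97X-D/def2-TZVP//B3LYP-D3(BJ)/def2-SVP raises the barrier, counted from the separated molecules, by 6.6 kcal/mol. For the other double-zeta basis, in electronic energy in the gas phase, the change from B3LYP-D3(BJ)/def2-SVP to B3LYP-D3(BJ)/6-31G(d)//B3LYP-D3(BJ)/def2-SVP moves the barrier, counted from the separated molecules, by 0.8 kcal/mol, which counts as about the same. With the other hybrid functional, in electronic energy in the gas phase, the change from B3LYP-D3(BJ)/def2-SVP to PBE0-D3(BJ)/def2-SVP//B3LYP-D3(BJ)/def2-SVP moves the barrier, counted from the separated molecules, by 0.8 kcal/mol, which counts as about the same.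

The medium comes last. For acetonitrile, going from the gas phase to the SMD (solvation model based on density) continuum model of acetonitrile at B3LYP-D3(BJ)/def2-SVP, in electronic energy, moves the barrier, counted from the separated molecules, by 0.8 kcal/mol, which counts as about the same. For toluene, going from the gas phase to the SMD (solvation model based on density) continuum model of toluene at B3LYP-D3(BJ)/def2-SVP, in electronic energy, moves the barrier, counted from the separated molecules, by 1.0 kcal/mol, which counts as about the same.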